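How high is the barrier of this step, when one saddle point can be quoted as several numbers?

Let us begin with the groups around the reacting atoms in `CC(C)(C)[C:1](=[O:5])[CH-:2][N+:3]#[C:4]C1CC1>>CC(C)(C)[c:1]1[o:5][c:4](C2CC2)[n:3][cH:2]1`. A tert-butyl group sits on C1, which is double-bonded to O5. Next to C1 stands C2, with the formal negative charge, and C2 is bonded to N3, with the formal positive charge. N3 has a triple bond to C4, and C4 carries a cyclopropyl group. C4-O5 forms. In the same step, C1-O5 drops to a single bond, N3-C4 drops to a double bond and C2-C1 rises to a double bond. The drawn product has a five-membered ring. As drawn, from left to right, this step is a ring closure of a C-acyl nitrile ylide to an oxazole.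

So your question splits in two: which kind of energy do we quote, and from which point do we count? How far apart do the kinds of energy lie? We need a convention to start from: unless something else is named, barriers are counted from the reactant at its lowest located minimum and given in electronic energy, in the gas phase, at ωB97M-V/def2-TZVP//B3LYP-D3(BJ)/def2-SVP. For the bare saddle point, the calculation gives a barrier of 0.1 kcal/mol at ωB97M-V/def2-TZVP//B3LYP-D3(BJ)/def2-SVP in the gas phase, in electronic energy, above the reactant at its lowest located minimum.

Now take the kinds of energy in turn. Zero-point energy comes next, and here the step has a barrier of -0.3 kcal/mol at ωB97M-V/def2-TZVP//B3LYP-D3(BJ)/def2-SVP in the gas phase, in electronic energy with zero-point energy, above the reactant at its lowest located minimum. Enthalpy is the following kind, and for it the step shows a barrier of -0.7 kcal/mol at ωB97M-V/def2-TZVP//B3LYP-D3(BJ)/def2-SVP in the gas phase, in enthalpy, above the reactant at its lowest located minimum. Then comes free energy, where the calculation arrives at a barrier of 0.1 kcal/mol at ωB97M-V/def2-TZVP//B3LYP-D3(BJ)/def2-SVP in the gas phase, in free energy (harmonic, 1 atm), above the reactant at its lowest located minimum. Changing how the low modes enter, the step has a barrier of 0.0 kcal/mol at ωB97M-V/def2-TZVP//B3LYP-D3(BJ)/def2-SVP in the gas phase, in free energy (low modes after Grimme, 1 atm), above the reactant at its lowest located minimum.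

A standard state names the reference that a free energy refers to: a fixed pressure for a gas, a fixed concentration for a dissolved species. In the harmonic treatment, the change of standard state yields a barrier of 0.1 kcal/mol at ωB97M-V/def2-TZVP//B3LYP-D3(BJ)/def2-SVP in the gas phase, in free energy (harmonic, 1 M), above the reactant at its lowest located minimum. With the low modes after Grimme, the same change yields a barrier of 0.0 kcal/mol at ωB97M-V/def2-TZVP//B3LYP-D3(BJ)/def2-SVP in the gas phase, in free energy (low modes after Grimme, 1 M), above the reactant at its lowest located minimum.

Now the zero. Everything so far counts from the reactant at its lowest located minimum. The path's own end offers another zero. The computed value for the step is a barrier of 0.1 kcal/mol at ωB97M-V/def2-TZVP//B3LYP-D3(BJ)/def2-SVP in the gas phase, in electronic energy, above the minimum at the reactant end of the path.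

Where does the step lead? The step has a reaction energy of -47.8 kcal/mol at ωB97M-V/def2-TZVP//B3LYP-D3(BJ)/def2-SVP in the gas phase, in electronic energy, between the minima at the two ends of the path. The step shows a reaction energy of -39.0 kcal/mol at B3LYP-D3(BJ)/def2-SVP in the gas phase, in electronic energy, between the minima at the two ends of the path.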